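The forecaster in this case saw the drawn structures, the bonds that change, the level, the medium and the question asked; it saw no number of the calculation. The step as drawn is `O1[C@H]([C@@H]([C@H](O)[C@H]1CO)O)n1c2ncnc(c2n[c:5]1[CH:9]=[CH2:1])N.C1CCCC[CH:8]1>>[C@H]1(O)[C@H](n2c3c(c(N)ncn3)n[c:5]2[CH:9][CH2:1][CH:8]2CCCCC2)O[C@@H]([C@H]1O)CO`. What happens here is an addition of a carbon radical to the unsubstituted end of a vinyl arene. The vinyl group stands on C5 of the fused ring system of the substrate, with C9 bonded to C5 and C1 as the methylene end. C8 is the radical carbon of the cyclohexyl radical. The bond C1-C8 forms and C1-C9 becomes a single bond, and in the product the unpaired electron stands on C9.

The forecaster judged the cyclohexyl radical to be a nucleophilic secondary alkyl radical. It expected attack at the unsubstituted terminus C1 to be easy. It reasoned that the ring would act much like an aryl group but would be somewhat more electron-accepting. The forecaster argued that this polar match should lower the barrier slightly, although the amino group should give some density back. It thought the step should be strongly exothermic, and it concluded that the transition state should be early with a long forming bond. The forecaster reasoned that secondary alkyl radicals adding to styrene-like alkenes would supply the electronic part of the barrier. It argued that counting from the associated partners would remove any benefit of their weak binding. It thought that tightening them into an oriented transition state should cost some free energy, because soft intermolecular modes should stiffen. The forecaster concluded with one value for the barrier and one for C1-C8 in the transition structure.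

Energies come next. Barriers count from the two partners' complex, in gas-phase free energy (298 K and 1 atm, low modes treated after Grimme). Behind coordinates and energies stands OrbMol v2, which is a neural network potential. For the addition itself the calculation arrives at a barrier that comes to 5.9 kcal/mol. The blind guess of 8.5 kcal/mol for the barrier lay 2.6 kcal/mol too high. For the step as drawn there is also a reaction energy that comes to -29.7 kcal/mol from the first minimum to the last. A single conformer and arrangement of the partners was followed, and a lower one is not ruled out.

The geometries remain to be discussed, beginning with the vinyl bond, which has C1-C9 at 1.33 Å at the reactant end, a C1-C9 distance of 1.35 Å in the transition structure and a C1-C9 distance of 1.49 Å at the path's end. The bond between the vinyl group and the ring has C9-C5 measuring 1.46 Å at the path's reactant end, a C9-C5 distance of 1.45 Å at the saddle point and a C9-C5 distance of 1.39 Å at the end of the path. The new bond comes last, with C1-C8 at 1.54 Å at the product end of the path. Next comes a C1-C8 distance of 2.41 Å in the transition state. The guess of 2.32 Å for C1-C8 ended up 0.09 Å too short. The potential aims to copy ωB97M-V in def2-TZVPD.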